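`COC(OC)[C:9]([O:8][CH2:2][CH:6]=[CH2:3])=[CH2:4]`

The ring in which the bonds change has six atoms, C4, C9, O8, C2, C6 and C3 in that order, and at the transition state it has the shape of a boat. In the reactant, `COC(OC)[C:9]([O:8][CH2:2][CH:6]=[CH2:3])=[CH2:4]`, these six atoms form an open chain whose two ends, C4 and C3, are unbonded. C4 is a methylene end, doubly bonded to C9. C9 bears O8 and, outside the chain, a dimethoxymethyl group: one carbon with one hydrogen and two methoxy groups. O8 is an ether oxygen that links C9 to C2, a methylene carbon. C2 carries C6, a carbon with one hydrogen, and C6 is doubly bonded to C3, the second methylene end. The dimethoxymethyl group is the one substituent on the chain; every other position on it carries hydrogen. The group sits directly on C9, a reacting atom, and its own carbon lies outside the ring.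

In this step C4-C3 forms, a new carbon-carbon bond between the two methylene ends, and O8-C2 breaks, cutting the ether link. Around the ring, C9-O8 rises to a double bond, C2-C6 rises to a double bond, C4-C9 drops to a single bond and C6-C3 drops to a single bond. The product is `COC(OC)[C:9](=[O:8])[CH2:4][CH2:3][CH:6]=[CH2:2]`, an open-chain ketone and an isomer of the reactant. O8 is now the carbonyl oxygen on C9, and the dimethoxymethyl group stays on C9, beside the carbonyl carbon, with both methoxy groups in place. On the other side of C9 runs a four-carbon chain: C4 and C3 are adjacent methylene carbons, C6 comes next, and C2 is the methylene end of a terminal alkene.

This reaction's class has a card, which rests on 45 reactions of our own computing; each is, as drawn, a Claisen-type [3,3]-sigmatropic rearrangement of an allyl vinyl or allyl aryl ether, sulfide or amine, and has a path that joins its two ends; all of them are computed here along the path that passes through a boat-shaped saddle point, and start from an allyl vinyl ether with at most one group, at position 2. A barrier counts from the minimum at the reactant end of the path; all energies are electronic, at ωB97M-V/def2-TZVP//B3LYP-D3(BJ)/def2-SVP in the gas phase. On the card the middle eight tenths of the barriers run from 26.7 kcal/mol to 35.8 kcal/mol, around a median of 33.2 kcal/mol. Tried on its own members, each left out in turn, the median of the others misses the calculated barrier by 2.0 kcal/mol on the mean; 62% of these estimates lie within two kcal/mol. Made without this reaction, the estimate is 33.1 kcal/mol. Calculated, the barrier is 34.6 kcal/mol. That lies inside the span of the card's middle eight tenths. At 1.5 kcal/mol too low, the estimate's miss is about as large as the card's mean error of 2.0 kcal/mol. At the saddle point, C4-C3: between 2.39 Å and 2.53 Å in eight of ten of the card's reactions, 2.40 Å by the card's estimate, 2.40 Å in the calculation; O8-C2: between 1.92 Å and 1.97 Å in eight of ten of the card's reactions, 1.94 Å by the card's estimate, 1.95 Å in the calculation. By how far its bonds have changed, this is a central transition state.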